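A: On seeing the structures, the forecaster thought of a shift of the iminomethyl group from one end of a three-atom unit to the other. Here is the reaction: `[H]/N=[CH:9]\[CH2:1]/[C:4](C)=[N:7]\C>>[H]/N=[CH:9]\[N:7](C)[C:4](C)=[CH2:1]`.

B: Read it off for me, atom by atom.

A: In `[H]/N=[CH:9]\[CH2:1]/[C:4](C)=[N:7]\C` the carbon C9 carries the unsubstituted imine nitrogen and is joined to the methylene carbon C1. That methylene is joined to C4, which bears a methyl group and is doubly bonded to N7, and N7 bears a methyl group of its own. In `[H]/N=[CH:9]\[N:7](C)[C:4](C)=[CH2:1]` the bond C1-C9 breaks and the bond C9-N7 forms. As drawn, C1-C4 rises to a double bond and C4-N7 drops to a single bond.

B: Everything happens inside one molecule, then. What did the forecaster make of the route?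

A: The forecaster pictured a cyclic transition state in which the migrating carbon would be partly bonded to both its old and its new partner. It reasoned that the lone pair on the methylated nitrogen should reach for the imine carbon. It thought that the neighbouring imine nitrogen could absorb negative charge as the new bond starts. On the leaving side, the forecaster argued that the methylene carbon would take up double-bond character as it lets go, so that the electrons should stay paired throughout.

B: And the height of the barrier?

A: The forecaster judged that such a small ring with a carbon wandering between carbon and nitrogen should be electronically awkward. It expected a product helped by new conjugation through the nitrogen, but it still expected a demanding climb.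

B: What about the geometry?

A: The forecaster assumed that both partial bonds would be caught midway. It reasoned that the breaking bond should be stretched beyond its usual length. The forming bond was expected to be the shorter of the two, since the forecaster thought of nitrogen as the smaller atom and mistakenly expected the energy release to pull the structure toward the product, whereas by Hammond's postulate a downhill step favours a more reactant-like transition state. With both partial bonds expected to be alike in extent, the forecaster concluded that the transition state should be central.

B: Good. Now the optimised structures. Where does the breaking bond begin?

A: The starting minimum has C1-C9 measuring 1.51 Å at the reactant end of the path. At the saddle point the reacting atoms form a ring of four atoms, and there the geometry shows C1-C9 measuring 2.25 Å at the transition state. On that distance, the forecast of 2.05 Å for C1-C9 was 0.20 Å too short.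

B: And the new bond to nitrogen?

A: The same structure has C9-N7 measuring 2.11 Å. The forecast of 1.95 Å for C9-N7 was 0.16 Å too short. For reference, the rearranged molecule ends with C9-N7 measuring 1.39 Å at the product end of the path.

B: Lengths are one measure. How far have the bonds changed electronically?

A: A convention is needed for that: bond orders are Wiberg bond orders in the IAO basis and charges are IAO charges, at B3LYP-D3(BJ)/def2-SVP. By that measure C1-C9 has covered 77% of the way to its product bond order at the transition state, while C9-N7 has covered 22% of the way to its product bond order. Against the guess that both would be caught midway and about equally far along, the breaking bond is well past halfway and the forming bond well short of it.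

B: How do the two average out?

A: In the calculation, the two forming and breaking bonds have made 49% of their change in bond order on average. Regarding the place of the saddle point on the path, the blind forecast that the transition state would be central holds: this is a central transition state.

B: Does the path show any pause?

A: The path runs in one stage, and along the path C1-C9 changes before C9-N7.

B: Then the energies. State the convention before anything else.

A: Here it is: barriers are counted from the minimum at the reactant end of the path; unless something else is named they are given in electronic energy, in the gas phase, at ωB97M-V/def2-TZVP//B3LYP-D3(BJ)/def2-SVP. Between the two minima the calculation finds a -0.6 kcal/mol reaction energy in electronic energy between the minima at the two ends of the path at ωB97M-V/def2-TZVP//B3LYP-D3(BJ)/def2-SVP in the gas phase.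

B: And the climb to the four-atom ring?

A: Three functionals were applied: on the geometries optimised at B3LYP-D3(BJ)/def2-SVP, the saddle point's and those of the minima on both sides, the barrier in electronic energy above the minimum at the reactant end of the path in the gas phase comes to 71.1 kcal/mol at B3LYP-D3(BJ)/def2-SVP, 72.4 kcal/mol at M06-2X/def2-TZVP and 74.7 kcal/mol at ωB97M-V/def2-TZVP.

B: How does that sit against the figure put forward beforehand?

A: For the barrier, the blind forecast of 42.0 kcal/mol for the barrier in electronic energy above the minimum at the reactant end of the path at ωB97M-V/def2-TZVP//B3LYP-D3(BJ)/def2-SVP in the gas phase was 32.7 kcal/mol too low.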